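`O=[c:8]1[o:4][c:2](-c2ccc(Cl)s2)[n:6][s:7]1`

With a compound like this I start with the ring. It has five atoms: C8, O4, C2, N6 and S7, and S7 closes back onto C8. C8 carries the carbonyl oxygen and has O4 and S7 as its ring neighbours. C2 carries the chlorothiophene group, attached through a thiophene carbon next to the sulfur of that group, and has O4 and N6 as its ring neighbours. The chlorine stands on the other carbon next to that thiophene sulfur. N6 and S7 sit side by side in the ring and carry no groups of their own.

The step as drawn is `O=[c:8]1[o:4][c:2](-c2ccc(Cl)s2)[n:6][s:7]1>>O=[C:8]=[O:4].Clc1ccc([C:2]#[N+:6][S-:7])s1`. The step drawn here, read from left to right, is a loss of carbon dioxide from a 1,3,4-oxathiazol-2-one to a nitrile sulfide.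

Reading the two sides, C2-O4 breaks and S7-C8 breaks. C8 and O4 leave with the carbonyl oxygen as carbon dioxide, and C8-O4 rises to a double bond. C2, N6 and S7 stay on the chlorothiophene as an open chain, and C2-N6 rises to a triple bond, with a formal positive charge on N6 and a formal negative charge on S7. One ring therefore loses two of its bonds, and those two breaks are what I want to follow along the path.

Unless something else is named, an energy here is an electronic energy at B3LYP-D3(BJ)/def2-SVP in the gas phase, and a barrier is counted from the minimum at the reactant end of the path. By bond order is meant the Wiberg bond order in the IAO basis, by charge the IAO charge.

The atoms to look at are C2 and O4 on one side of the ring, and S7 and C8 on the other. 1% into the stretch of the path in which the bonds change, the electronic energy at B3LYP-D3(BJ)/def2-SVP in the gas phase stands at 6.1 kcal/mol above the minimum at the reactant end of the path; C2-O4 is 1.44 Å long (bond order 0.96), S7-C8 is 1.85 Å long (0.98).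

Where does the transition state lie? The transition state comes at 49% of the stretch of the path in which the bonds change. How high does it stand? The calculation gives a barrier in electronic energy above the minimum at the reactant end of the path at B3LYP-D3(BJ)/def2-SVP in the gas phase that comes to 34.5 kcal/mol. Right beside it, the calculation also has a barrier in electronic energy above the minimum at the reactant end of the path at ωB97M-V/def2-TZVP//B3LYP-D3(BJ)/def2-SVP in the gas phase that comes to 42.9 kcal/mol.

How far have the two breaking bonds gone at that saddle point? The two breaking bonds have made 62% of their change in bond order at the transition state, on average: by that measure (under 40% early, over 60% late) it is late; where it lies on the way, in per cent of the stretch, is another measure.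

Do C2-O4 and S7-C8 change together, or one after the other? Along the path C2-O4 changes before S7-C8. In numbers, C2-O4 reaches half of its change at 33% of the stretch of the path in which the bonds change, and S7-C8 reaches half of its change at 49% of that stretch. The path has a single stage.

Now back to the same pairs of atoms, C2 with O4 and S7 with C8. 76% into the stretch of the path in which the bonds change, the electronic energy at B3LYP-D3(BJ)/def2-SVP in the gas phase stands at 27.9 kcal/mol above the minimum at the reactant end of the path; C2-O4 is 2.29 Å long (bond order 0.07), S7-C8 is 2.47 Å long (0.24).

At 76% of that stretch the path is not yet at its end: the energy there lies 19.9 kcal/mol above the minimum at the product end of the path. Computed for the step is a reaction energy in electronic energy between the minima at the two ends of the path at B3LYP-D3(BJ)/def2-SVP in the gas phase that comes to 8.0 kcal/mol. B3LYP-D3(BJ)/def2-SVP puts this step's reaction energy too low: on the same geometries ωB97M-V/def2-TZVP gives +18.3 kcal/mol.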